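`C[N-:4][N+:5]#[C:2]c1cccc(Cl)c1.N#CC[N:1]=[CH2:6]`

Starting from the drawn structures, which bonds change in this step, what does its transition state look like, and how high is its barrier?

The bonds change in a ring of five atoms: C2, N5, N4, C6 and N1. The reaction as drawn is `C[N-:4][N+:5]#[C:2]c1cccc(Cl)c1.N#CC[N:1]=[CH2:6]>>C[N:4]1[N:5]=[C:2](c2cccc(Cl)c2)[N:1](CC#N)[CH2:6]1`. As drawn, from left to right, this step is a 1,3-dipolar cycloaddition of a nitrile imine to an imine. Partner A is `C[N-:4][N+:5]#[C:2]c1cccc(Cl)c1`, which bears C2, N4 and N5, and partner B is `[CH2:6]=[N:1]CC#N`, which bears N1 and C6. C2 carries the chlorophenyl group, N4 a methyl group and N1 a cyanomethyl group, and C6 is a methylene end. Two bonds form, C2-N1 and N4-C6. N1-C6 drops to a single bond. C2-N5 is drawn triple on the left and double on the right.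

How far apart are the atoms of the new bonds at the transition state? The optimised structure has C2-N1 at 2.23 Å and N4-C6 at 2.33 Å at the transition state. How far has each new bond come there? Here by bond order is meant the Wiberg bond order in the IAO basis, by charge the IAO charge, at B3LYP-D3(BJ)/def2-SVP. C2-N1 has made 21% of its change in bond order at the transition state, and N4-C6 has made 22% of its change in bond order. At the transition state, N4-C6 and C2-N1 are about equally far along, and this is an early transition state. The other three ring bonds carry a bond order of 2.05 for C2-N5 at the transition state, a bond order of 1.71 for N1-C6 and a bond order of 1.43 for N4-N5. The path has a single stage.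

Which partner gives electrons? In the calculation, partner A has given up 0.08 e of charge at the transition state, and partner B has taken up 0.08 e of charge at the transition state.

Energies come next; unless the sentence names something else, read every energy as enthalpy at ωB97M-V/def2-TZVP on geometries from B3LYP-D3(BJ)/def2-SVP in the gas phase and every barrier as measured from the complex of the two partners. Turning to the frontier orbitals, the gap from the HOMO of partner A to the LUMO of partner B at B3LYP-D3(BJ)/def2-SVP, 5.0 eV, is smaller than the gap from the HOMO of partner B to the LUMO of partner A at B3LYP-D3(BJ)/def2-SVP, 6.0 eV. What does it cost to bend each partner into shape? The electronic distortion energy of partner B at B3LYP-D3(BJ)/def2-SVP in the gas phase, 3.8 kcal/mol, is smaller than that of partner A, 11.3 kcal/mol. The contact of the two partners brings an electronic interaction energy of -19.8 kcal/mol between the two distorted partners at the transition state at B3LYP-D3(BJ)/def2-SVP in the gas phase.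

How high is the barrier? The calculation gives a barrier that comes to 5.8 kcal/mol above the complex of the two partners, in enthalpy at ωB97M-V/def2-TZVP//B3LYP-D3(BJ)/def2-SVP in the gas phase. Where does the step end? The closing figure is a -57.9 kcal/mol reaction energy between the minima at the two ends of the path, in enthalpy at ωB97M-V/def2-TZVP//B3LYP-D3(BJ)/def2-SVP in the gas phase.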